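Look at the structures with me before any number comes up. You have this step in front of you: `COC/[C:1](=[CH:2]\CCC[CH:4]=[CH2:6])[CH:5]=[CH2:7]>>COC[C:1]1=[CH:5][CH2:7][CH2:6][C@H:4]2CCC[C@@H:2]21` What sits on the reacting atoms? C1 carries a methoxymethyl group, and it stands between C2 and C5, double-bonded to C2. C5 is double-bonded to the methylene end C7. From C2 a chain of three methylene groups runs to C4, and C4 is double-bonded to the methylene end C6.

The step drawn here, read from left to right, is an intramolecular Diels-Alder reaction.

Which bonds must change? C2-C4 forms and C7-C6 forms. C1-C5 rises to a double bond, while C2-C1, C5-C7 and C4-C6 each drop to a single bond. In the product you can count a six-membered ring and, through the chain, a five-membered ring. The saddle point and the minima on both sides were optimised at B3LYP-D3(BJ)/def2-SVP, and at that saddle point the ring fusion is trans. Every other level you meet today is a single point on those structures.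

So how high is the barrier, and how much does the number differ from level to level? Unless something else is named, an energy here is an electronic energy at B3LYP-D3(BJ)/def2-SVP in the gas phase and a barrier is counted from the reactant at its lowest located minimum. The calculation gives a barrier of 22.2 kcal/mol at B3LYP-D3(BJ)/def2-SVP in the gas phase, in electronic energy, above the reactant at its lowest located minimum. For the whole step it has a -35.2 kcal/mol reaction energy at B3LYP-D3(BJ)/def2-SVP in the gas phase, in electronic energy, between the reactant and the product, each at its lowest located minimum.

Now change the basis set alone. What do you get at B3LYP-D3(BJ)/def2-TZVP? On those geometries you now find a barrier of 24.5 kcal/mol at B3LYP-D3(BJ)/def2-TZVP//B3LYP-D3(BJ)/def2-SVP in the gas phase, in electronic energy, above the reactant at its lowest located minimum. The whole step comes to a -29.3 kcal/mol reaction energy at B3LYP-D3(BJ)/def2-TZVP//B3LYP-D3(BJ)/def2-SVP in the gas phase, in electronic energy, between the reactant and the product, each at its lowest located minimum. Put beside the starting barrier, from B3LYP-D3(BJ)/def2-SVP to B3LYP-D3(BJ)/def2-TZVP//B3LYP-D3(BJ)/def2-SVP the barrier, counted from the reactant at its lowest located minimum, rises by 2.3 kcal/mol; both barriers are in electronic energy in the gas phase.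

Next, go back to the first basis set and change the functional. What does PBE0-D3(BJ)/def2-SVP say? Here you find a barrier of 20.0 kcal/mol at PBE0-D3(BJ)/def2-SVP//B3LYP-D3(BJ)/def2-SVP in the gas phase, in electronic energy, above the reactant at its lowest located minimum. Alongside stands a -45.9 kcal/mol reaction energy at PBE0-D3(BJ)/def2-SVP//B3LYP-D3(BJ)/def2-SVP in the gas phase, in electronic energy, between the reactant and the product, each at its lowest located minimum. As a shift, from B3LYP-D3(BJ)/def2-SVP to PBE0-D3(BJ)/def2-SVP//B3LYP-D3(BJ)/def2-SVP the barrier, counted from the reactant at its lowest located minimum, falls by 2.2 kcal/mol; both barriers are in electronic energy in the gas phase.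

And ωB97X-D/def2-SVP? You read a barrier of 25.9 kcal/mol at ωB97X-D/def2-SVP//B3LYP-D3(BJ)/def2-SVP in the gas phase, in electronic energy, above the reactant at its lowest located minimum. With it comes a -43.4 kcal/mol reaction energy at ωB97X-D/def2-SVP//B3LYP-D3(BJ)/def2-SVP in the gas phase, in electronic energy, between the reactant and the product, each at its lowest located minimum. Against the starting barrier, from B3LYP-D3(BJ)/def2-SVP to ωB97X-D/def2-SVP//B3LYP-D3(BJ)/def2-SVP the barrier, counted from the reactant at its lowest located minimum, rises by 3.7 kcal/mol; both barriers are in electronic energy in the gas phase.

Two levels remain, each with a functional and a basis set of its own. Take M06-2X/6-311+G(d,p) now. On the same geometries the calculation yields a barrier of 25.5 kcal/mol at M06-2X/6-311+G(d,p)//B3LYP-D3(BJ)/def2-SVP in the gas phase, in electronic energy, above the reactant at its lowest located minimum. For the whole step you get a -36.5 kcal/mol reaction energy at M06-2X/6-311+G(d,p)//B3LYP-D3(BJ)/def2-SVP in the gas phase, in electronic energy, between the reactant and the product, each at its lowest located minimum. Taken as a shift, from B3LYP-D3(BJ)/def2-SVP to M06-2X/6-311+G(d,p)//B3LYP-D3(BJ)/def2-SVP the barrier, counted from the reactant at its lowest located minimum, rises by 3.3 kcal/mol; both barriers are in electronic energy in the gas phase.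

Finally, what about ωB97M-V/def2-TZVP? On those same geometries you arrive at a barrier of 26.6 kcal/mol at ωB97M-V/def2-TZVP//B3LYP-D3(BJ)/def2-SVP in the gas phase, in electronic energy, above the reactant at its lowest located minimum. The step as a whole shows a -38.4 kcal/mol reaction energy at ωB97M-V/def2-TZVP//B3LYP-D3(BJ)/def2-SVP in the gas phase, in electronic energy, between the reactant and the product, each at its lowest located minimum. And as the last shift of the class, from B3LYP-D3(BJ)/def2-SVP to ωB97M-V/def2-TZVP//B3LYP-D3(BJ)/def2-SVP the barrier, counted from the reactant at its lowest located minimum, rises by 4.4 kcal/mol; both barriers are in electronic energy in the gas phase.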